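`C[Si](C)(C)C[C:5](=O)[O:2]/[CH:8]=[CH:1]\[CH:9]=[N:3]\C>>C[Si](C)(C)C[C:5](=O)[N:3](C)/[CH:9]=[CH:1]\[CH:8]=[O:2]`

`C/[N:3]=[CH:9]/[CH:1]=[CH:8]\[O:2][C:5](=O)c1ccccc1Cl>>C[N:3](/[CH:9]=[CH:1]\[CH:8]=[O:2])[C:5](=O)c1ccccc1Cl`

Each of the two reactions drawn here, read from left to right, is a 1,5-shift of an acyl group from oxygen to nitrogen.

What stays the same in both reactions is the chain that carries the acyl group. Each reactant is one open molecule: a methyl group on N3, N3 double-bonded to C9, C9 joined to C1, C1 double-bonded to C8, and C8 joined to O2. That makes an imine at one end and an enol ester at the other, with O2 carrying the carbonyl carbon C5. From O2 along the chain to N3 I count five atoms. In both reactions N3-C5 forms and O2-C5 breaks. Along the chain, C8-O2 rises to a double bond, C9-C1 rises to a double bond, N3-C9 drops to a single bond and C1-C8 drops to a single bond. The one thing changed is the group on C5, which sits directly on the atom that gains one bond and loses another. In the (trimethylsilyl)methyl member that group is a methylene carbon bearing a silicon with three methyl groups. In the 2-chlorophenyl member it is a benzene ring joined to C5, with a chlorine on the ring carbon next to the point of attachment. Each product is an amide: N3 carries its methyl group, C5 with its carbonyl oxygen, and C9. The other end of the chain is an aldehyde, C8 with O2 as its oxygen.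

No lower barrier is named where the two lie within 1.0 kcal/mol; one set of geometries, from B3LYP-D3(BJ)/def2-SVP, serves both kinds of energy, and the harmonic frequencies come from there too; the level and the medium stay the same throughout: B3LYP-D3(BJ)/def2-SVP, in the gas phase; the zero of both barriers is the reactant at its lowest located minimum; the free energies are for 298.15 K, each molecule taken as an ideal gas at 1 atm.

In electronic energy one finds a barrier of 13.7 kcal/mol for the (trimethylsilyl)methyl member and of 9.2 kcal/mol for the 2-chlorophenyl member; the gap is 4.5 kcal/mol, and the lower barrier is the 2-chlorophenyl member's.

In free energy the calculation gives 15.9 kcal/mol for the (trimethylsilyl)methyl member and 11.4 kcal/mol for the 2-chlorophenyl member: the 2-chlorophenyl member has the lower barrier, by 4.5 kcal/mol.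

With the change of the kind of energy the (trimethylsilyl)methyl member's barrier moves by +2.2 kcal/mol and the 2-chlorophenyl member's by +2.2 kcal/mol: taken as the 2-chlorophenyl member's barrier less the (trimethylsilyl)methyl member's, the gap is -4.5 kcal/mol before the change and after, the same to the tenth.

For the 171 pairs counted in this class, which 150 reactions make up, the sizes of the moves have these medians: 2.2 kcal/mol for a barrier, 0.4 kcal/mol for a gap; for eight of ten gaps the move is 1.0 kcal/mol or less; among the 104 pairs with a called gap in electronic energy the order is the same in free energy for 93, the other way round for none and too close to call for 11; this pair is among those counted.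

When a further pair of the class is taken up, the gap in free energy is usually found within 1.0 kcal/mol of the gap in electronic energy; against a gap's 0.4 kcal/mol, a barrier's own median move is 2.2 kcal/mol: twice as much or more; how true the harmonic treatment is lies outside these numbers.

The gap of this pair moves by 0.0 kcal/mol, which lies within the 1.0 kcal/mol that covers eight cases of ten; the pair's order holds: the 2-chlorophenyl member has the lower barrier in electronic energy and in free energy.

How often such an estimate holds was counted on some computed cases of the class; for further cases it may hold less often.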